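In `C[C:8](=[O:6])[N:1](C1OCCO1)[SiH3:2]>>C/[C:8]([O:6][SiH3:2])=[N:1]\C1OCCO1`, Si2-O6 forms and Si2-N1 breaks. The step drawn here, read from left to right, is a 1,3-shift of a silyl group from nitrogen to oxygen. The starting molecule is an amide. C8 is its carbonyl carbon, and it carries a methyl group, a double bond to O6 and a single bond to N1. N1 has three neighbours and no hydrogen: C8, Si2 and a ring carbon. That ring carbon belongs to a five-membered ring of three carbons and two oxygens. It stands between the two ring oxygens and bears one hydrogen of its own, and the other two ring carbons form the ethylene bridge that joins those oxygens. Si2 has three hydrogens and N1 as its four neighbours. O6 has C8 as its one neighbour in the reactant. Neither structure carries a formal charge.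

The silyl group keeps its three hydrogens as it changes partner. In the same step N1-C8 rises to a double bond and C8-O6 drops to a single bond. The methyl group stays on C8, and the five-membered ring stays whole and stays attached to N1 through the same ring carbon. The product is a silyl imidate, with a new silicon-oxygen bond at O6 and a new carbon-nitrogen double bond between C8 and N1.

On geometries from B3LYP-D3(BJ)/def2-SVP throughout: electronic energies in the gas phase, with barriers from the reactant at its lowest located minimum. At M06-2X/def2-TZVP this step's barrier is 13.1 kcal/mol, at ωB97M-V/def2-TZVP 12.1 kcal/mol: a move by -1.0 kcal/mol. Eight of ten of the 105 steps of its class computed alike show a move between -1.7 kcal/mol and -0.7 kcal/mol, with a median of -1.3 kcal/mol: this step lies inside that span. The barrier at M06-2X/def2-TZVP with the class's median added came within 0.6 kcal/mol of the barrier at ωB97M-V/def2-TZVP in eight of ten or more of these steps: allow for as much on a next step of the class. For this step too the sum came within the allowance: 11.8 kcal/mol, 0.3 kcal/mol from its barrier at ωB97M-V/def2-TZVP; taken as it is, the barrier at M06-2X/def2-TZVP misses that at ωB97M-V/def2-TZVP by 1.0 kcal/mol; this step is itself among the 105 steps counted.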